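`CO[C:8](=[CH2:1])[CH-:2][N+:9](C1CCC1)=[CH2:5]`

I begin with the groups. A methoxy group sits on C8, and a cyclobutyl group sits on N9. C1 and C5 are methylene ends, with hydrogens and nothing else on them. C2 carries one hydrogen and the formal minus charge, and N9 carries the formal plus. The step as drawn is `CO[C:8](=[CH2:1])[CH-:2][N+:9](C1CCC1)=[CH2:5]>>CO[C:8]1=[CH:2][N:9](C2CCC2)[CH2:5][CH2:1]1`. As drawn, from left to right, this step is a 1,5-electrocyclisation of a C-vinyl azomethine ylide.

Now the bookkeeping. The chain runs C1, C8, C2, N9, C5, and its two ends have to meet. C5-C1 forms. C2-C8 rises to a double bond. C8-C1 drops to a single bond. N9-C5 drops to a single bond. The formal charges are gone in the product. The product holds a five-membered ring, and the methoxy group still stands on a carbon of a double bond.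

I write down what is open. How far apart are the two ends at the saddle point? How far has the new bond come, and where do the bonds around it stand? Which end gives up electron density as they meet? How high is the climb, and where does the step end?

I take the distance. The optimised saddle point has C5-C1 measuring 2.48 Å at the transition state. The finished ring has C5-C1 measuring 1.54 Å at the product end of the path.

Now the bond orders. Charges are IAO charges and bond orders are Wiberg bond orders in the IAO basis, at B3LYP-D3(BJ)/def2-SVP. At the saddle point I read C5-C1 with a bond order of 0.41 at the transition state, and C5-C1 has covered 30% of the way to its product bond order. Around the new bond I read C2-C8 with a bond order of 1.42, N9-C5 with a bond order of 1.32 and C8-C1 with a bond order of 1.40. Where does this point lie on the path? The saddle point is early, and along the path the bonds change in one stage.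

Next, the two ends. For the iminium end I find a charge of -0.34 e on C5 at the reactant end of the path, and then a charge of -0.25 e on C5 at the transition state. For the vinyl end I find a charge of -0.40 e on C1 at the reactant end of the path, and then a charge of -0.39 e on C1 at the transition state.

I turn to the climb. Unless something else is named, barriers are counted from the minimum at the reactant end of the path and given in free energy (low modes after Grimme, 1 M), in the gas phase, at B3LYP-D3(BJ)/def2-TZVP//B3LYP-D3(BJ)/def2-SVP. The calculation gives a barrier that comes to 11.2 kcal/mol in free energy (low modes after Grimme, 1 M) above the minimum at the reactant end of the path at B3LYP-D3(BJ)/def2-TZVP//B3LYP-D3(BJ)/def2-SVP in the gas phase. Where does the step end? I close it with a reaction energy of -31.7 kcal/mol in free energy (low modes after Grimme, 1 M) between the minima at the two ends of the path at B3LYP-D3(BJ)/def2-TZVP//B3LYP-D3(BJ)/def2-SVP in the gas phase.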